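What has to happen in `C[C:7]#[N+:4][N-:3]/[CH:9]=[N:6]/C(F)(F)F>>C[c:7]1[n:4][n:3][cH:9][n:6]1C(F)(F)F`, and how high is the barrier at each level of theory?

Let's begin with the bonds. One new bond has to be made: C7-N6 forms, and that closes the ring. No bond breaks outright, but three others change as drawn. N3-C9 rises to a double bond. C9-N6 drops to a single bond. C7-N4 is drawn triple on the left and double in the ring. Now read the chain on the left from end to end: C7 carries the methyl group, then come N4 with its formal plus charge, N3 with its formal minus charge, C9 with its hydrogen, and N6 with the trifluoromethyl group. Joining the two ends of that chain gives a ring of five atoms, and the product carries no formal charges.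

As drawn, from left to right, this step is a ring closure of an N-imidoyl nitrile imine to a 4H-1,2,4-triazole.

The saddle point and the minima on both sides were optimised at B3LYP-D3(BJ)/def2-SVP, and each other level is a single point on those geometries. That leaves three questions for you. How high is the barrier at each level? What reaction energy does each level give? How far does each barrier differ from the one at the geometry's own level?

What follows is electronic energy at B3LYP-D3(BJ)/def2-SVP in the gas phase wherever nothing else is named, with each barrier counted from the reactant at its lowest located minimum. At the geometry's own level, the step has a barrier in electronic energy above the reactant at its lowest located minimum at B3LYP-D3(BJ)/def2-SVP in the gas phase that comes to 6.9 kcal/mol. Turning to the single points, the calculation has a barrier in electronic energy above the reactant at its lowest located minimum at PBE0-D3(BJ)/def2-SVP//B3LYP-D3(BJ)/def2-SVP in the gas phase that comes to 6.9 kcal/mol. The next single point brings a barrier in electronic energy above the reactant at its lowest located minimum at M06-2X/6-311+G(d,p)//B3LYP-D3(BJ)/def2-SVP in the gas phase that comes to 6.9 kcal/mol. The third brings a barrier in electronic energy above the reactant at its lowest located minimum at ωB97M-V/def2-TZVP//B3LYP-D3(BJ)/def2-SVP in the gas phase that comes to 5.0 kcal/mol.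

Now the reaction energies, in the same order of levels. The geometry's own level gives a -41.4 kcal/mol reaction energy in electronic energy between the separate, relaxed molecules of the two sides at B3LYP-D3(BJ)/def2-SVP in the gas phase. The first single point gives a -46.4 kcal/mol reaction energy in electronic energy between the separate, relaxed molecules of the two sides at PBE0-D3(BJ)/def2-SVP//B3LYP-D3(BJ)/def2-SVP in the gas phase. The second gives a -43.9 kcal/mol reaction energy in electronic energy between the separate, relaxed molecules of the two sides at M06-2X/6-311+G(d,p)//B3LYP-D3(BJ)/def2-SVP in the gas phase. The third gives a -47.3 kcal/mol reaction energy in electronic energy between the separate, relaxed molecules of the two sides at ωB97M-V/def2-TZVP//B3LYP-D3(BJ)/def2-SVP in the gas phase.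

Finally, take each barrier in turn and set it beside the one from the geometry's own level. For the first single point, in electronic energy in the gas phase, the change from B3LYP-D3(BJ)/def2-SVP to PBE0-D3(BJ)/def2-SVP//B3LYP-D3(BJ)/def2-SVP moves the barrier, counted from the reactant at its lowest located minimum, by 0.0 kcal/mol, which counts as about the same. For the second, in electronic energy in the gas phase, the change from B3LYP-D3(BJ)/def2-SVP to M06-2X/6-311+G(d,p)//B3LYP-D3(BJ)/def2-SVP moves the barrier, counted from the reactant at its lowest located minimum, by 0.0 kcal/mol, which counts as about the same. For the third, in electronic energy in the gas phase, the change from B3LYP-D3(BJ)/def2-SVP to ωB97M-V/def2-TZVP//B3LYP-D3(BJ)/def2-SVP lowers the barrier, counted from the reactant at its lowest located minimum, by 1.9 kcal/mol.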